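The forecaster thought first of the nitro group on the aryl ring of the azide.

The step as drawn is `O=[N+]([O-])c1ccc([N:1]=[N+:9]=[N-:3])cc1.FC(F)(F)C[C:8]#[CH:6]>>O=[N+]([O-])c1ccc(-[n:1]2[n:9][n:3][c:8](CC(F)(F)F)[cH:6]2)cc1`. The step drawn here, read from left to right, is a 1,3-dipolar cycloaddition of an azide to an alkyne. Partner A is `[N-:3]=[N+:9]=[N:1]c1ccc([N+](=O)[O-])cc1`, which bears N1, N3 and N9, and partner B is `[CH:6]#[C:8]CC(F)(F)F`, which bears C6 and C8. Two bonds must form, N1-C6 and N3-C8. The product carries a five-membered ring. In it C8 bears the trifluoroethyl group, C6 bears its hydrogen and N1 bears the aryl ring.

How high should the barrier be? The forecaster reasoned that the nitro group would draw electron density from the azide. It thought the trifluoroethyl group would leave the alkyne electron-poor as well. It judged that two such partners would match poorly in either orbital direction, and it settled on its figure for the barrier from that.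

How long should the forming bonds be at the saddle point? The forecaster mistook N3 for the more nucleophilic end, which in an azide is the substituted nitrogen, here N1, and reasoned that C8 would be the more electrophilic carbon. It expected N3-C8 to be the shorter distance because N1 would be conjugated with the aryl ring and slower to pyramidalize.

Would the saddle point come early or late? Both distances were expected to stay long beside the bonds of the product. The forecaster reasoned that a strongly exothermic step would have an early transition state.

What does the calculation locate? It finds a saddle point with a single imaginary frequency of 345i cm-1. Along the path the bonds change in one stage.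

How long are the forming bonds there? The optimised structure has N1-C6 measuring 2.24 Å at the transition state. The forecast of 2.25 Å for N1-C6 turned out 0.01 Å too long, which counts as a hit. Its partner bond shows N3-C8 measuring 2.13 Å. The forecast of 2.15 Å for N3-C8 turned out 0.02 Å too long, which counts as a hit. N3-C8 at the transition state, 2.13 Å, is shorter than N1-C6, 2.24 Å. The ring in the product has N1-C6 measuring 1.37 Å at the product end of the path and N3-C8 measuring 1.37 Å.

How far have the bonds come at the saddle point? Bond orders are Wiberg bond orders in the IAO basis and charges are IAO charges, at B3LYP-D3(BJ)/def2-SVP. The forming bonds show an N1-C6 bond order of 0.26 at the transition state and an N3-C8 bond order of 0.31. Beside them stand an N9-N3 bond order of 2.11 and a C6-C8 bond order of 2.53. As for progress, N1-C6 stands at 21% of its change in bond order, and N3-C8 stands at 23% of its change in bond order. At the transition state, N3-C8 and N1-C6 are about equally far along. On average the two forming bonds stand at 22% of their change in bond order at the transition state. The blind forecast that the transition state would be early holds: the saddle point is early.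

What does it cost to reach this geometry? Here the level is ωB97M-V/def2-TZVP//B3LYP-D3(BJ)/def2-SVP in the gas phase, energies are told in electronic energy and a barrier is measured from the separated molecules, save where something else is named. Bending the two molecules into their saddle-point shapes is the first charge, and here the electronic distortion energy of partner A at B3LYP-D3(BJ)/def2-SVP in the gas phase, 18.5 kcal/mol, is larger than that of partner B, 7.6 kcal/mol. Set against that cost is an electronic interaction energy of -12.7 kcal/mol between the two distorted partners at the transition state at B3LYP-D3(BJ)/def2-SVP in the gas phase.

Which pair of frontier orbitals faces the narrower gap? The gap from the HOMO of partner B to the LUMO of partner A at B3LYP-D3(BJ)/def2-SVP, 5.2 eV, is smaller than the gap from the HOMO of partner A to the LUMO of partner B at B3LYP-D3(BJ)/def2-SVP, 7.6 eV.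

What does the step deliver from end to end? The calculation arrives at a -72.3 kcal/mol reaction energy at ωB97M-V/def2-TZVP//B3LYP-D3(BJ)/def2-SVP in the gas phase, in electronic energy, between the separate, relaxed molecules of the two sides.

And the climb itself? The geometry level offers a barrier of 13.5 kcal/mol at B3LYP-D3(BJ)/def2-SVP in the gas phase, in electronic energy, above the separated molecules. The final energies give a barrier of 19.5 kcal/mol at ωB97M-V/def2-TZVP//B3LYP-D3(BJ)/def2-SVP in the gas phase, in electronic energy, above the separated molecules. The blind forecast of 20.0 kcal/mol for the barrier in electronic energy above the separated molecules at ωB97M-V/def2-TZVP//B3LYP-D3(BJ)/def2-SVP in the gas phase turned out 0.5 kcal/mol too high, which counts as a hit.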